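Here is the drawing, and you start with the groups on or next to the reacting atoms: `[CH:1]#[N+:8][NH-:4].Fc1cc(F)cc(C[C:9]#[CH:7])c1>>Fc1cc(F)cc(C[c:9]2[cH:1][n:8][nH:4][cH:7]2)c1`. The step drawn here, read from left to right, is a 1,3-dipolar cycloaddition of a nitrile imine to an alkyne. What sits on the nitrile imine? C1 carries one hydrogen and is triply bonded to N8, which bears the formal positive charge; N4, bonded to N8, carries one hydrogen and the formal negative charge. And on the alkyne? C7 is the terminal carbon, with one hydrogen, and C9 carries a methylene group, which links it to a phenyl ring with two fluorines, each meta to that methylene. Which bonds must form? Two of them: C1-C9 and N4-C7. The carbon end of the nitrile imine is joined to the substituted alkyne carbon, and its nitrogen end to the terminal one. What do you get? C1, N8, N4, C7 and C9 make up a five-membered ring, a pyrazole. C1-N8 and C9-C7, drawn triple in the reactants, stand as ring bonds in the product, and the formal charges on N8 and N4 are gone. A barrier is counted from the separated molecules; the barriers told here are electronic energies, all at B3LYP-D3(BJ)/def2-SVP; the structures are the gas-phase ones throughout, and a solvent model is laid on them in single-point calculations. This step's barrier stands at 5.8 kcal/mol in the gas phase and at 7.3 kcal/mol in a conductor-like polarizable continuum model of toluene; that makes a shift of +1.5 kcal/mol. In the class as counted, 341 steps, the barrier shifts by a median of +1.2 kcal/mol, in eight of ten steps by +0.8 kcal/mol to +1.7 kcal/mol; this step belongs to those counted and lies within that span. With a further step of the class in view, to get the barrier in the conductor-like model of toluene, add 1.2 kcal/mol to the one in the gas phase, plus or minus 0.5 kcal/mol, the span's greatest distance from the median; the margin is as wide as the shift scatters in the class and says nothing of a model's accuracy. On the present step 5.8 kcal/mol plus 1.2 kcal/mol comes out at 7.0 kcal/mol; computed in the conductor-like model of toluene, the barrier is 7.3 kcal/mol; the gap, 0.3 kcal/mol, lies inside the margin; had nothing been added, 1.5 kcal/mol would lie between the two.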